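The bonds to be made and broken can be read from the reaction `CN(C)[C@@H]1[C@@H](C=O)[C@H:2]2[CH:4]=[N:3][C@:1]1(C)[N:9]=[N:5]2>>CN(C)[C@@H]1[C@@H](C=O)[CH:2]=[CH:4][N:3]=[C:1]1C.[N:5]#[N:9]`: C1-N9 and N5-C2 break, and each of these two single bonds joins a ring carbon to one nitrogen of the nitrogen-nitrogen bridge. As drawn, from left to right, this step is a retro-Diels-Alder loss of dinitrogen from the bicyclic adduct of an azine and an alkene. The reactant `CN(C)[C@@H]1[C@@H](C=O)[C@H:2]2[CH:4]=[N:3][C@:1]1(C)[N:9]=[N:5]2` is a bicycle with C1 and C2 as its bridgeheads. Three two-atom bridges link them: N9 and N5, joined by a double bond; N3 and C4, also joined by a double bond; and a pair of saturated carbons. The products are dinitrogen, `[N:5]#[N:9]`, and a six-membered ring with N3 as its one nitrogen, `C[C:1]1=[N:3][CH:4]=[CH:2][C@H](C=O)[C@H]1N(C)C`. Each pair of atoms bonded in the products that changes its bond is already bonded in the reactant. C1-N3 rises to a double bond, C4-N3 drops to a single bond, and C2-C4 rises to a double bond. N9-N5 rises to a triple bond. C1 carries a methyl group, and its neighbour in the saturated bridge carries a dimethylamino group. C2 carries one hydrogen, and its neighbour in that bridge carries a formyl group. C4 carries one hydrogen. All energies are electronic energies in the gas phase; by reaction energy is meant the difference between the separate, relaxed molecules of the two sides; one set of geometries, optimised at B3LYP-D3(BJ)/def2-SVP, serves both levels. This step's reaction energy reads -37.5 kcal/mol at M06-2X/def2-TZVP and -35.4 kcal/mol at ωB97M-V/def2-TZVP; the shift is +2.1 kcal/mol. Within the class, over 538 counted steps, shifts run from +1.8 kcal/mol to +2.5 kcal/mol in eight cases of ten, with a median of +2.1 kcal/mol; this step, one of those counted, lies inside that span. For a further step in this class, its reaction energy at M06-2X/def2-TZVP plus 2.1 kcal/mol stands for the one at ωB97M-V/def2-TZVP, usually to within 0.4 kcal/mol, as far as that span reaches from the median; that margin is on the change of level alone. On this step -37.5 kcal/mol plus 2.1 kcal/mol gives -35.4 kcal/mol, which is the value computed at ωB97M-V/def2-TZVP to the tenth.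

How often such an estimate holds was counted on some computed cases of the class; for further cases it may hold less often.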